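Two bonds have to break in `C[C:7]1=[C:2](OC(F)(F)F)[N:5](C)[C:4](=[O:8])[C:3]1=O>>C[C:7](/[C:2](OC(F)(F)F)=[N:5]/C)=[C:3]=O.[C-:4]#[O+:8]`: N5-C4 and C4-C3, the two ring bonds that hold C4. As drawn, from left to right, this step is a loss of carbon monoxide from a pyrrole-2,3-dione to an imidoylketene.

The reactant `C[C:7]1=[C:2](OC(F)(F)F)[N:5](C)[C:4](=[O:8])[C:3]1=O` is a five-membered ring of C7, C2, N5, C4 and C3. Going round it, C7 carries a methyl group and is double-bonded to C2. C2 carries the trifluoromethoxy group, attached through its oxygen, and is joined to N5. N5 carries the second methyl group and has no hydrogen. C4 is a ring carbonyl carbon with O8 as its oxygen, and it stands between N5 and C3. C3 is the second ring carbonyl carbon, and it closes the ring onto C7. The two carbonyl carbons are neighbours, and C4 is the one bonded to nitrogen.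

With N5-C4 and C4-C3 broken, the ring is open and C4 stands apart with O8 as its one partner. That pair is `[C-:4]#[O+:8]`: C4-O8, a double bond in the reactant, is drawn as a triple bond there, with a formal negative charge on C4 and a formal positive charge on O8. Three further bonds change in the rest of the skeleton. N5-C2 rises to a double bond. C7-C2 drops to a single bond. C3-C7 rises to a double bond. The new molecule `C/[N:5]=[C:2](\OC(F)(F)F)[C:7](C)=[C:3]=O` is an open chain: C3 now bears two double bonds, one to C7 and one to its oxygen, and N5 now bears its methyl group and C2.

In this class one molecule passes through the saddle point; level, geometries and harmonic frequencies: B3LYP-D3(BJ)/def2-SVP, gas phase; both barriers count from the reactant at its lowest located minimum. The energy that vibrations keep at absolute zero, the zero-point energy, differs between starting point and saddle point: that difference is added. The barrier goes from 44.3 kcal/mol in electronic energy to 40.8 kcal/mol with zero-point energy: by -3.5 kcal/mol. In the 176 reactions counted for this class the median correction is -3.5 kcal/mol, four in five from -3.7 kcal/mol to -3.2 kcal/mol. Taking 3.5 kcal/mol off the electronic barrier of each of these reactions gave the one with zero-point energy to within 0.3 kcal/mol in at least four cases in five: the margin to keep. Here: 44.3 kcal/mol less 3.5 kcal/mol leaves 40.8 kcal/mol, against 40.8 kcal/mol computed: 0.0 kcal/mol apart, inside the margin.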